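Bonds first, and the labelled drawing names them: `C[C:7]([CH3:1])=[C:3](C)[N-:4][N+:2]#[C:6]C(F)F>>C[C:7](=[CH2:1])/[C:3](C)=[N:4]\[N:2]=[CH:6]\C(F)F`. H1-C1 breaks. H1-C6 forms. H1 starts on C1, a methyl carbon on C7, and ends on C6, the nitrile carbon that carries the difluoromethyl group. C1-C7 rises to a double bond. C3-N4 rises to a double bond. C7-C3 drops to a single bond. N2-C6 drops from a triple to a double bond. The chain from C1 to C6 runs through six atoms, ends included: C1, C7, C3, N4, N2, C6. The reactant carries a formal negative charge on N4 and a formal positive charge on N2. The product carries neither.

The step drawn here, read from left to right, is a [1,6] shift of hydrogen from a methyl group, cis to the dipole on the far carbon of the vinyl group, to the nitrile carbon of an N-vinyl nitrile imine, giving an azine. This shift is one of two rival steps of this nitrile imine, and this calculation does not show it to beat the other, ring closure to a 4H-pyrazole.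

What is open? How high is the saddle point above the reactant? How far does that height move when I change the kind of energy? How far when I change the method on the same geometries? How far when I change the medium?

Before any number, a convention: the level is ωB97M-V/def2-TZVP//B3LYP-D3(BJ)/def2-SVP in the gas phase, the energies are given in electronic energy and a barrier is counted from the reactant at its lowest located minimum, unless something else is named. The saddle point carries a 25.5 kcal/mol barrier above the reactant at its lowest located minimum, in electronic energy at ωB97M-V/def2-TZVP//B3LYP-D3(BJ)/def2-SVP in the gas phase.

I start from that bare electronic energy and go one kind at a time. With zero-point energy, I have a 22.5 kcal/mol barrier above the reactant at its lowest located minimum, in electronic energy with zero-point energy at ωB97M-V/def2-TZVP//B3LYP-D3(BJ)/def2-SVP in the gas phase. In enthalpy, I write a 21.8 kcal/mol barrier above the reactant at its lowest located minimum, in enthalpy at ωB97M-V/def2-TZVP//B3LYP-D3(BJ)/def2-SVP in the gas phase. Free energy comes next, and its harmonic form gives a 23.6 kcal/mol barrier above the reactant at its lowest located minimum, in free energy (harmonic, 1 atm) at ωB97M-V/def2-TZVP//B3LYP-D3(BJ)/def2-SVP in the gas phase.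

The treatment of low modes after Grimme gives each vibration an entropy between that of a harmonic oscillator and that of a free rotor, the softer the vibration the closer to the rotor, and it keeps zero-point energy and enthalpy harmonic. With that treatment, the step has a 23.3 kcal/mol barrier above the reactant at its lowest located minimum, in free energy (low modes after Grimme, 1 atm) at ωB97M-V/def2-TZVP//B3LYP-D3(BJ)/def2-SVP in the gas phase. The standard state is the next switch, and I land on a 23.3 kcal/mol barrier above the reactant at its lowest located minimum, in free energy (low modes after Grimme, 1 M) at ωB97M-V/def2-TZVP//B3LYP-D3(BJ)/def2-SVP in the gas phase.

Now I hold the geometries and change the method. One set of structures, the saddle point and the minima on both sides as optimised at B3LYP-D3(BJ)/def2-SVP, gives a barrier in electronic energy above the reactant at its lowest located minimum in the gas phase of 23.9 kcal/mol at B3LYP-D3(BJ)/def2-SVP, 25.1 kcal/mol at B3LYP/6-31G(d), 27.2 kcal/mol at M06-2X/def2-TZVP, 23.0 kcal/mol at PBE0-D3(BJ)/def2-SVP and 25.5 kcal/mol at ωB97M-V/def2-TZVP. I take each one against the method that made the geometries. In electronic energy in the gas phase, the change from B3LYP-D3(BJ)/def2-SVP to B3LYP/6-31G(d)//B3LYP-D3(BJ)/def2-SVP raises the barrier, counted from the reactant at its lowest located minimum, by 1.2 kcal/mol. In electronic energy in the gas phase, the change from B3LYP-D3(BJ)/def2-SVP to M06-2X/def2-TZVP//B3LYP-D3(BJ)/def2-SVP raises the barrier, counted from the reactant at its lowest located minimum, by 3.3 kcal/mol. In electronic energy in the gas phase, the change from B3LYP-D3(BJ)/def2-SVP to PBE0-D3(BJ)/def2-SVP//B3LYP-D3(BJ)/def2-SVP moves the barrier, counted from the reactant at its lowest located minimum, by 0.9 kcal/mol: the two values count as about the same.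

The surroundings come last: two solvents, two models each. The barrier, counted from the reactant at its lowest located minimum, moves by 0.4 kcal/mol on the way from the gas phase into a conductor-like polarizable continuum model of acetonitrile, at B3LYP-D3(BJ)/def2-SVP, in electronic energy: the two values count as about the same. I switch the model. The barrier, counted from the reactant at its lowest located minimum, moves by 0.1 kcal/mol on the way from the gas phase into the SMD (solvation model based on density) continuum model of acetonitrile, at B3LYP-D3(BJ)/def2-SVP, in electronic energy: the two values count as about the same. Now the second solvent. The barrier, counted from the reactant at its lowest located minimum, moves by 0.2 kcal/mol on the way from the gas phase into a conductor-like polarizable continuum model of toluene, at B3LYP-D3(BJ)/def2-SVP, in electronic energy: the two values count as about the same. And its other model. The barrier, counted from the reactant at its lowest located minimum, moves by 0.6 kcal/mol on the way from the gas phase into the SMD (solvation model based on density) continuum model of toluene, at B3LYP-D3(BJ)/def2-SVP, in electronic energy: the two values count as about the same.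

Where does the step lead? It leads to the azine `C=C(C)/C(C)=N\N=C\C(F)F`. The step has a reaction energy of -27.7 kcal/mol between the minima at the two ends of the path, in electronic energy at B3LYP-D3(BJ)/def2-SVP in the gas phase. The path shows a reaction energy of -32.1 kcal/mol between the minima at the two ends of the path, in electronic energy at ωB97M-V/def2-TZVP//B3LYP-D3(BJ)/def2-SVP in the gas phase.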